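In `C[C:7]([O:9][C@H:4](c1ccc(Br)cc1)[CH:5]=[CH2:3])=[CH2:8]>>C[C:7](=[O:9])[CH2:8][CH2:3]/[CH:5]=[CH:4]\c1ccc(Br)cc1`, the ether oxygen O9 links two carbons. C7 carries a methyl group and is double-bonded to the methylene end C8. C4 carries a bromophenyl ring and a vinyl group, whose C5 is double-bonded to the methylene end C3. On the right, C7 is a ketone carbon that keeps the methyl group, and the bromophenyl ring stands on C4 of a cis double bond to C5. In the same step, C8-C3 forms and O9-C4 breaks, while C7-O9 rises to a double bond, C8-C7 drops to a single bond, C4-C5 rises to a double bond and C5-C3 drops to a single bond. The step drawn here, read from left to right, is a Claisen-type [3,3]-sigmatropic rearrangement of an allyl vinyl or allyl aryl ether, sulfide or amine.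

The forecaster reasoned that the bromophenyl ring would delocalize a partial positive charge building on C4 as the carbon-oxygen bond loosens. It assumed that the methyl group would slightly ease the bond reorganization. The forecaster pictured the aryl group in a pseudoaxial position on the way to the cis alkene. It expected that position to offset part of the electronic help. The forecaster concluded that the barrier should lie somewhat below that of an unsubstituted allyl vinyl ether. For the energy of the step, the forecaster reasoned that exchanging a carbon-oxygen single bond and a carbon-carbon double bond for a carbon-oxygen double bond and a carbon-carbon single bond would be strongly favorable because of the strong carbonyl. It expected a modest gain from conjugation of the aryl group with the new alkene. It also expected the cis arrangement to take a little of that back.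

The setting, unless another is named: electronic energy, ωB97M-V/def2-TZVP//B3LYP-D3(BJ)/def2-SVP, the gas phase, with a barrier measured from the reactant at its lowest located minimum. In the optimised structure of the saddle point, the reacting atoms form a ring of six atoms in a chair. The calculation places this saddle point at a barrier of 32.1 kcal/mol at ωB97M-V/def2-TZVP//B3LYP-D3(BJ)/def2-SVP in the gas phase, in electronic energy, above the reactant at its lowest located minimum. The blind forecast of 27.0 kcal/mol for the barrier in electronic energy above the reactant at its lowest located minimum at ωB97M-V/def2-TZVP//B3LYP-D3(BJ)/def2-SVP in the gas phase was 5.1 kcal/mol too low.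

With zero-point energy included, the same saddle point stands at a barrier of 31.1 kcal/mol at ωB97M-V/def2-TZVP//B3LYP-D3(BJ)/def2-SVP in the gas phase, in electronic energy with zero-point energy, above the reactant at its lowest located minimum. The enthalpy of activation is the heat content of the saddle point minus that of the reactant, with vibrational, rotational and translational energy included. Enthalpy brings a barrier of 30.7 kcal/mol at ωB97M-V/def2-TZVP//B3LYP-D3(BJ)/def2-SVP in the gas phase, in enthalpy, above the reactant at its lowest located minimum. Free energy in the harmonic treatment brings a barrier of 32.4 kcal/mol at ωB97M-V/def2-TZVP//B3LYP-D3(BJ)/def2-SVP in the gas phase, in free energy (harmonic, 1 atm), above the reactant at its lowest located minimum. A change of standard state then gives a barrier of 32.4 kcal/mol at ωB97M-V/def2-TZVP//B3LYP-D3(BJ)/def2-SVP in the gas phase, in free energy (harmonic, 1 M), above the reactant at its lowest located minimum. Treating the low modes after Grimme leads to a barrier of 31.8 kcal/mol at ωB97M-V/def2-TZVP//B3LYP-D3(BJ)/def2-SVP in the gas phase, in free energy (low modes after Grimme, 1 atm), above the reactant at its lowest located minimum. The same treatment at the other standard state leads to a barrier of 31.8 kcal/mol at ωB97M-V/def2-TZVP//B3LYP-D3(BJ)/def2-SVP in the gas phase, in free energy (low modes after Grimme, 1 M), above the reactant at its lowest located minimum.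

Each of these barriers starts from the reactant at its lowest located minimum. The minimum at the reactant end of the path is a starting point of its own, and from it the saddle point stands at a barrier of 24.0 kcal/mol at ωB97M-V/def2-TZVP//B3LYP-D3(BJ)/def2-SVP in the gas phase, in electronic energy, above the minimum at the reactant end of the path.

The step has a -28.3 kcal/mol reaction energy at ωB97M-V/def2-TZVP//B3LYP-D3(BJ)/def2-SVP in the gas phase, in electronic energy, between the minima at the two ends of the path. It also has a -28.2 kcal/mol reaction energy at B3LYP-D3(BJ)/def2-SVP in the gas phase, in electronic energy, between the minima at the two ends of the path. The calculation gives a -20.5 kcal/mol reaction energy at ωB97M-V/def2-TZVP//B3LYP-D3(BJ)/def2-SVP in the gas phase, in electronic energy, between the reactant and the product, each at its lowest located minimum. The blind forecast of -21.0 kcal/mol for the reaction energy in electronic energy between the reactant and the product, each at its lowest located minimum at ωB97M-V/def2-TZVP//B3LYP-D3(BJ)/def2-SVP in the gas phase was 0.5 kcal/mol too low, which counts as a hit.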